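How far along its path does the saddle point of this step lie, and where does that place it among the steps of its class?

The groups on and next to the reacting atoms can be read off the reaction as drawn: `COC(=O)CC/[C:6]([CH2:8]CC(=O)OC)=[O+:3]/[O-:9]>>COC(=O)CC/[C:6](=[CH:8]/CC(=O)OC)[O:3][OH:9]`. On the left, C6 carries O3, O3 carries O9, and the formal charges stand on these two oxygens, plus on O3 and minus on O9. O9 is bonded to O3 alone. Besides O3, C6 bears two carbon substituents. One is C8, a methylene carbon that bears H8, a second hydrogen and another methylene group, and that methylene group ends in a methyl ester. The ester carbonyl carbon of this arm lies two bonds from C8. The other substituent on C6 is an open chain of two methylene groups, which also ends in a methyl ester. As drawn, the two arms on C6 are the same group, and neither ester group stands on a reacting atom.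

The step drawn here, read from left to right, is a 1,4-shift of a hydrogen from the syn alkyl group of a carbonyl oxide to its end oxygen.

The product on the right is a hydroperoxide on a carbon-carbon double bond. In the same step, H8-C8 breaks and H8-O9 forms, so H8 passes from carbon to the end oxygen, along the bonded chain C8, C6, O3, O9. C8-C6 rises to a double bond, and C6-O3 drops to a single bond. The oxygen-oxygen bond is drawn single on both sides, and both formal charges are gone in the product. C6 still bears O3 and the open chain, while C8 now bears one hydrogen and its methylene group with the ester. O9 carries the former H8 at the end of the hydroperoxide. Both ester groups are drawn unchanged from left to right.

Counted from the minimum at the reactant end of the path, the energies are electronic, at B3LYP-D3(BJ)/def2-SVP in the gas phase; how far a bond has come is measured by the share made of its change in Wiberg bond order from end to end of the path. This step's barrier is 18.3 kcal/mol and its reaction energy -7.9 kcal/mol. The saddle point has H8-O9 at 1.29 Å (bond order 0.42) and H8-C8 at 1.40 Å (bond order 0.45). 49%: so far, on the mean, the two forming and breaking bonds have come at the saddle point; over 54 steps of the class, computed alike, the median is 44%, and the middle eight tenths run from 42% to 48%: this step lies at the upper edge of that span, within a point of its end. Cut in two at their median reaction energy, -17.3 kcal/mol, these steps part so: the more downhill half has its saddle points at a median of 43%, the other half at 46%: 3 points apart, the more downhill half the less far along, but step by step the tie is weak (a correlation of +0.27 between reaction energy and progress; under +0.50): in this class the two halves do not part clearly; this step is of the less downhill half. The 167 classes computed alike, cut in three by their median reaction energies: in the most downhill third (-107.9 kcal/mol to -35.0 kcal/mol) the classes' saddle points lie at a median of 26%, in the middle third at 39%, in the third at the uphill end (-7.8 kcal/mol to +38.4 kcal/mol) at 51%; this step's class, at -17.3 kcal/mol, is of the middle third; for related steps textbooks know this direction, the more downhill the earlier the saddle point, as the Hammond postulate. Eight of ten or more of the steps of this step's class keep within 4 points of its median; allow for as much on a next step of the class.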